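`F[C:7]([CH:1]=[CH2:3])=[CH2:2].C1CC1[CH:4]=[O:9]`

Six atoms make up the ring of reacting atoms at the saddle point: C2, C7, C1 and C3 of the fluorinated diene `C=CC(=C)F`, and C4 and O9 of the aldehyde `O=CC1CC1`. With labels the step reads `F[C:7]([CH:1]=[CH2:3])=[CH2:2].C1CC1[CH:4]=[O:9]>>F[C:7]1=[CH:1][CH2:3][O:9][C@H:4](C2CC2)[CH2:2]1`. The diene carries its fluorine on C7, one of the two inner carbons, and both of its ends, C2 and C3, are methylene groups. The aldehyde carbon C4 bears a cyclopropyl group. Two bonds form: C2-C4 is a new bond between carbon atoms, and C3-O9 is a new bond between carbon and oxygen. Within the diene, C2-C7 drops to a single bond and C1-C3 drops to a single bond, while C7-C1 rises to a double bond. In the aldehyde, C4-O9 drops to a single bond. The product `FC1=CCO[C@H](C2CC2)C1` is a six-membered ring that holds one oxygen atom, keeps the fluorine on the remaining double bond and has a stereocentre at the carbon that bears the cyclopropyl group. The arrangement at the saddle point is exo.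

The saddle point and the minima on both sides were optimised at one level only, and each of the other levels is a single point on those structures. How high is the barrier at the level of the geometries, and what do the other levels make of the same structures? How much energy does the ring closure set free at each of them? The convention comes ahead of the energies: the level is B3LYP-D3(BJ)/def2-SVP in the gas phase and the energies are given in electronic energy, unless something else is named; a barrier is counted from the separated molecules. For the geometries' own level the result is a barrier of 24.2 kcal/mol in electronic energy above the separated molecules at B3LYP-D3(BJ)/def2-SVP in the gas phase. With the dispersion term left out and another basis set, the same structures yield a barrier of 30.4 kcal/mol in electronic energy above the separated molecules at B3LYP/6-31G(d)//B3LYP-D3(BJ)/def2-SVP in the gas phase. With the term kept, the calculation finds a barrier of 23.6 kcal/mol in electronic energy above the separated molecules at B3LYP-D3(BJ)/6-31G(d)//B3LYP-D3(BJ)/def2-SVP in the gas phase. Next stands a barrier of 26.4 kcal/mol in electronic energy above the separated molecules at M06-2X/6-31G(d)//B3LYP-D3(BJ)/def2-SVP in the gas phase. The remaining level has a barrier of 29.3 kcal/mol in electronic energy above the separated molecules at ωB97X-D/def2-TZVP//B3LYP-D3(BJ)/def2-SVP in the gas phase.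

The reaction energies are taken in the same order. The geometries' own level has a reaction energy of -23.8 kcal/mol in electronic energy between the separate, relaxed molecules of the two sides at B3LYP-D3(BJ)/def2-SVP in the gas phase. Then come a reaction energy of -17.3 kcal/mol in electronic energy between the separate, relaxed molecules of the two sides at B3LYP/6-31G(d)//B3LYP-D3(BJ)/def2-SVP in the gas phase and a reaction energy of -23.2 kcal/mol in electronic energy between the separate, relaxed molecules of the two sides at B3LYP-D3(BJ)/6-31G(d)//B3LYP-D3(BJ)/def2-SVP in the gas phase. The other two single points yield a reaction energy of -29.8 kcal/mol in electronic energy between the separate, relaxed molecules of the two sides at M06-2X/6-31G(d)//B3LYP-D3(BJ)/def2-SVP in the gas phase and a reaction energy of -23.4 kcal/mol in electronic energy between the separate, relaxed molecules of the two sides at ωB97X-D/def2-TZVP//B3LYP-D3(BJ)/def2-SVP in the gas phase.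

Now the shifts of the barrier. Set against B3LYP-D3(BJ)/def2-SVP, B3LYP/6-31G(d)//B3LYP-D3(BJ)/def2-SVP raises the barrier, counted from the separated molecules, by 6.1 kcal/mol, both in electronic energy in the gas phase. Set against B3LYP-D3(BJ)/def2-SVP, B3LYP-D3(BJ)/6-31G(d)//B3LYP-D3(BJ)/def2-SVP moves the barrier, counted from the separated molecules, by 0.6 kcal/mol, which counts as about the same, both in electronic energy in the gas phase. Set against B3LYP-D3(BJ)/def2-SVP, M06-2X/6-31G(d)//B3LYP-D3(BJ)/def2-SVP raises the barrier, counted from the separated molecules, by 2.1 kcal/mol, both in electronic energy in the gas phase. Set against B3LYP-D3(BJ)/def2-SVP, ωB97X-D/def2-TZVP//B3LYP-D3(BJ)/def2-SVP raises the barrier, counted from the separated molecules, by 5.1 kcal/mol, both in electronic energy in the gas phase.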